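The one bond that has to break in `COc1cccc([C:1]2=[CH:5][C:8](=O)[C@@H:7]2C)c1>>COc1cccc(/[C:1]([CH:5]=[C:8]=O)=[CH:7]\C)c1` is C8-C7. No bond forms between atoms that were apart, and every change beyond that one break is a matter of bonds already in place. The reactant carries a four-membered ring with a ketone carbonyl in it and one double bond. C1 bears the methoxyphenyl group, C7 bears the methyl group and a hydrogen, and C8 is the carbonyl carbon. Going across the arrow, C1-C5 drops to a single bond. C8-C5 rises to a double bond. C1-C7 rises to a double bond as well. The carbonyl oxygen stays on C8, which ends up with two double bonds, one to oxygen and one to C5. The ring is gone on the right-hand side, and the chain runs from the methyl group through C7, C1 and C5 to C8.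

As drawn, from left to right, this step is an electrocyclic ring opening of a cyclobutenone to a vinylketene.

Anyone planning to make that ketene this way wants one figure, the height of the barrier. But which figure? From what point is the climb counted, and how far does the answer move when the method or the surroundings change?

For everything that comes next, read every energy as electronic energy at ωB97M-V/def2-TZVP on geometries from B3LYP-D3(BJ)/def2-SVP in the gas phase unless the sentence names something else, and every barrier as measured from the reactant at its lowest located minimum. The step costs a 28.4 kcal/mol barrier in electronic energy above the reactant at its lowest located minimum at ωB97M-V/def2-TZVP//B3LYP-D3(BJ)/def2-SVP in the gas phase.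

Only one molecule goes in, so the question of the zero is a question about that molecule alone. A second zero is available at the end of the path itself, and from it the same saddle point carries a 28.2 kcal/mol barrier in electronic energy above the minimum at the reactant end of the path at ωB97M-V/def2-TZVP//B3LYP-D3(BJ)/def2-SVP in the gas phase.

Now the method. Level after level on the same structures (the saddle point and the minima on both sides, from B3LYP-D3(BJ)/def2-SVP), the barrier in electronic energy above the reactant at its lowest located minimum in the gas phase reads 25.6 kcal/mol at B3LYP-D3(BJ)/def2-SVP, 28.9 kcal/mol at M06-2X/6-31G(d), 26.9 kcal/mol at PBE0-D3(BJ)/def2-TZVP, 30.3 kcal/mol at ωB97X-D/def2-SVP and 28.4 kcal/mol at ωB97M-V/def2-TZVP. A chemist comparing these figures also wants the differences, taken against the method that built the geometries. Set against B3LYP-D3(BJ)/def2-SVP, M06-2X/6-31G(d)//B3LYP-D3(BJ)/def2-SVP raises the barrier, counted from the reactant at its lowest located minimum, by 3.3 kcal/mol, both in electronic energy in the gas phase. Likewise, set against B3LYP-D3(BJ)/def2-SVP, PBE0-D3(BJ)/def2-TZVP//B3LYP-D3(BJ)/def2-SVP raises the barrier, counted from the reactant at its lowest located minimum, by 1.3 kcal/mol, both in electronic energy in the gas phase. And set against B3LYP-D3(BJ)/def2-SVP, ωB97X-D/def2-SVP//B3LYP-D3(BJ)/def2-SVP raises the barrier, counted from the reactant at its lowest located minimum, by 4.7 kcal/mol, both in electronic energy in the gas phase.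

Last come the surroundings of the molecule. Two solvents are on offer, each with two continuum models. Going from the gas phase to a conductor-like polarizable continuum model of acetonitrile at B3LYP-D3(BJ)/def2-SVP, in electronic energy, raises the barrier, counted from the reactant at its lowest located minimum, by 1.9 kcal/mol. Next to it, going from the gas phase to the SMD (solvation model based on density) continuum model of acetonitrile at B3LYP-D3(BJ)/def2-SVP, in electronic energy, raises the barrier, counted from the reactant at its lowest located minimum, by 2.2 kcal/mol. The other solvent comes next. Going from the gas phase to a conductor-like polarizable continuum model of toluene at B3LYP-D3(BJ)/def2-SVP, in electronic energy, raises the barrier, counted from the reactant at its lowest located minimum, by 1.1 kcal/mol. Next to it, going from the gas phase to the SMD (solvation model based on density) continuum model of toluene at B3LYP-D3(BJ)/def2-SVP, in electronic energy, raises the barrier, counted from the reactant at its lowest located minimum, by 1.4 kcal/mol.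

That leaves where the step leads, the open chain `C/C=C(/C=C=O)c1cccc(OC)c1`. The step has a 2.7 kcal/mol reaction energy in electronic energy between the minima at the two ends of the path at B3LYP-D3(BJ)/def2-SVP in the gas phase. It also has a 3.5 kcal/mol reaction energy in electronic energy between the minima at the two ends of the path at ωB97M-V/def2-TZVP//B3LYP-D3(BJ)/def2-SVP in the gas phase.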